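Start with the drawing: `C1COC(/[CH:9]=[CH:3]/[O:6][CH2:4][CH:5]=[CH2:1])O1`. C9 carries a dioxolane ring, a five-membered ring with two oxygens, attached through its acetal carbon, and C9 is doubly bonded to C3. C3 bears one hydrogen and the ether oxygen O6. On the far side of O6 sits the methylene C4, then C5, then the terminal methylene C1, with a double bond between C5 and C1. So the allyl end has no substituent at all, and the only group beside the reacting atoms is that ring on C9. The double bond between C9 and C3 is drawn trans.

This is a Claisen rearrangement of an allyl vinyl ether, and the reaction reads `C1COC(/[CH:9]=[CH:3]/[O:6][CH2:4][CH:5]=[CH2:1])O1>>C1COC([C@@H:9]([CH2:1][CH:5]=[CH2:4])[CH:3]=[O:6])O1`. C9-C1 forms and O6-C4 breaks. C3-O6 rises to a double bond, C4-C5 rises to a double bond, C9-C3 drops to a single bond and C5-C1 drops to a single bond. The result is the aldehyde `[CH2:4]=[CH:5][CH2:1][C@@H:9]([CH:3]=[O:6])C1OCCO1`, where C9 now bears the dioxolane ring, the aldehyde carbon C3 and the three-carbon chain ending in C4.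

Both rival paths make and break exactly these bonds, and on both the reacting atoms C9, C3, O6, C4, C5 and C1 form a ring of six atoms. The fork lies in the shape of that ring: chair on one path, boat on the other.

Which shape should lie lower, judging from the structures alone? The forecaster reasoned that a chair should give the acetal ring on C9 a pseudoequatorial site at little cost. It reasoned that a boat would push that group toward the allyl fragment. The forecaster argued that a boat should eclipse the two ends of the array and bring C3, C5 and their hydrogens into repulsion, while a chair should keep the two pi systems staggered. The forecaster judged that nothing in this substrate would invert that preference. The forecaster expected that the chair path would have the lower barrier, and it guessed a definite size for the gap between them.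

The level is ωB97M-V/def2-TZVP//B3LYP-D3(BJ)/def2-SVP in the gas phase and the energies are given in electronic energy, unless something else is named; a barrier is counted from the reactant at its lowest located minimum. The order of the two barriers: the blind forecast that the chair path would have the lower barrier holds: the barrier in electronic energy above the reactant at its lowest located minimum at ωB97M-V/def2-TZVP//B3LYP-D3(BJ)/def2-SVP in the gas phase on the chair path, 32.9 kcal/mol, is lower than that on the boat path, 36.2 kcal/mol. The blind forecast of 4.0 kcal/mol for the gap by which the chair path would lie below the other, both barriers taken in electronic energy above the reactant at its lowest located minimum at ωB97M-V/def2-TZVP//B3LYP-D3(BJ)/def2-SVP in the gas phase, came out 0.7 kcal/mol too large, which counts as a hit. The verdict on the fork: the chair path is favoured over the boat path, of the paths computed, and the barrier in electronic energy above the reactant at its lowest located minimum at ωB97M-V/def2-TZVP//B3LYP-D3(BJ)/def2-SVP in the gas phase of the boat path lies 3.3 kcal/mol above that of the chair path.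

Now the two saddle points themselves, one question at a time. How far apart are the reacting atoms at each? The chair transition state has 2.34 Å for C9-C1 and 1.91 Å for O6-C4 at the chair transition state. The boat transition state has 2.41 Å for C9-C1 and 1.99 Å for O6-C4 at the boat transition state.

Next, the progress of the bonds. Note to self: bond orders are Wiberg bond orders in the IAO basis, at B3LYP-D3(BJ)/def2-SVP. Chair path: on average the two forming and breaking bonds stand at 42% of their change in bond order at the chair transition state, and O6-C4 is further along than C9-C1 at the chair transition state. Boat path: on average the two forming and breaking bonds stand at 44% of their change in bond order at the boat transition state, and at the boat transition state, C9-C1 is less advanced than O6-C4. Setting the two shapes side by side, the mean share of their change in bond order that the two forming and breaking bonds have made at the chair transition state, 42%, and that at the boat transition state, 44%, are about the same. Synchronicity is the other number to compare: the synchronicity at the chair transition state, 0.74, is larger than that at the boat transition state, 0.64. As for position along the path, the transition state is central in both paths. The breaking bond across the two shapes: O6-C4 at the chair transition state, 1.91 Å, is shorter than that bond at the boat transition state, 1.99 Å.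

And the forming C9-C1 distance, does it go along with the barrier in this pair?

In this pair the lower barrier in electronic energy above the reactant at its lowest located minimum at ωB97M-V/def2-TZVP//B3LYP-D3(BJ)/def2-SVP in the gas phase goes with the shorter C9-C1 distance at the transition state.

The product side comes next. The reaction energy in electronic energy between the separate, relaxed molecules of the two sides at ωB97M-V/def2-TZVP//B3LYP-D3(BJ)/def2-SVP in the gas phase on the chair path, -17.2 kcal/mol, and that on the boat path, -17.2 kcal/mol, are about the same. Final check on the two paths: the barrier in electronic energy above the reactant at its lowest located minimum at B3LYP-D3(BJ)/def2-SVP in the gas phase on the chair path, 27.5 kcal/mol, is lower than that on the boat path, 30.3 kcal/mol.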